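The forecaster had before it the drawn structures, the list of bonds that change, and the level and medium at which an answer was wanted; it had no calculated number of any kind. The reaction is `F[C:5]([CH:6]=[CH2:8])=[CH2:4].C/[CH:3]=[CH:9]/C#N>>C[C@H:3]1[CH2:4][C:5](F)=[CH:6][CH2:8][C@@H:9]1C#N`, and partner A is `[CH2:8]=[CH:6][C:5](=[CH2:4])F`, which bears C4, C5, C6 and C8, and partner B is `C/[CH:3]=[CH:9]/C#N`, which bears C3 and C9. Read off the drawing, C8-C9 forms and C4-C3 forms, and a six-membered carbocycle results in the product. C5 bears the fluorine, C3 bears the methyl group and C9 bears the cyano group.

The forecaster reasoned that the cyano group would assist the addition by making partner B a better acceptor, but that the methyl group on the other alkene carbon would be unhelpful. It reasoned that the fluorine would push and pull on partner A to about equal effect. From these two judgements it expected a barrier in the ordinary range for cycloadditions of this kind. On the geometry, the forecaster thought that the fluorine would polarise partner A toward C4 and that the cyano group would polarise partner B at C9. It weighed this against the methyl group at C3 and expected, on balance, C8-C9 to be the shorter of the two forming contacts and C4-C3 the longer. The forecaster judged that both contacts would still stand well away from their final lengths, and it therefore expected an early transition state.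

Geometry comes before energy. In the optimised saddle point the reacting atoms form a ring of six atoms, in the endo arrangement, and the path has a single stage. The contact at the cyano-bearing carbon appears with a C8-C9 distance of 2.37 Å at the transition state; the forecast of 2.15 Å for C8-C9 came out 0.22 Å too short. At the methyl-bearing carbon the structure shows a C4-C3 distance of 2.15 Å. For this second contact, the forecast of 2.35 Å for C4-C3 came out 0.20 Å too long. Both contacts end alike, with a C8-C9 distance of 1.54 Å at the product end of the path and a C4-C3 distance of 1.54 Å.

How far the bonding has come is a separate question from distance, and a convention is needed for it: by bond order is meant the Wiberg bond order in the IAO basis, by charge the IAO charge, at B3LYP-D3(BJ)/def2-SVP. On that measure C8-C9 has made 30% of its change in bond order at the transition state, and C4-C3 has made 42% of its change in bond order. On average the two forming bonds stand at 36% of their change in bond order. Concerning the position of the saddle point, the blind forecast that the transition state would be early holds: the saddle point is early.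

The energies remain, and here the level is ωB97M-V/def2-TZVP//B3LYP-D3(BJ)/def2-SVP in the gas phase and the energies are given in enthalpy, unless something else is named; a barrier is counted from the separated molecules. The overall change amounts to a -41.8 kcal/mol reaction energy in enthalpy between the separate, relaxed molecules of the two sides at ωB97M-V/def2-TZVP//B3LYP-D3(BJ)/def2-SVP in the gas phase. For the climb the calculation gives a barrier of 23.8 kcal/mol in enthalpy above the separated molecules at ωB97M-V/def2-TZVP//B3LYP-D3(BJ)/def2-SVP in the gas phase. The blind forecast of 21.0 kcal/mol for the barrier in enthalpy above the separated molecules at ωB97M-V/def2-TZVP//B3LYP-D3(BJ)/def2-SVP in the gas phase came out 2.8 kcal/mol too low.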